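In `CC(N)/[C:8](O)=[C:7](\[OH:4])[CH3:3]>>[H]/[O+:4]=[C-:7]\[C:8](O)(C(C)N)[CH3:3]`, C3-C8 forms and C3-C7 breaks. The class of this step gathers steps that start from one molecule, drawn from a public data set and recomputed alike, in each of which, as here, a carbon-carbon bond forms, a carbon-carbon bond breaks, a carbon-oxygen single bond becomes a double bond and a carbon-carbon double bond becomes a single bond. Of a structure only the changing bonds, and which of them have an atom in common, decide on membership; 10 non-hydrogen atoms is the largest member's size.

The reactant `[CH3:3]/[C:7]([OH:4])=[C:8](\O)C(C)N` is an open-chain molecule built on the double bond C8-C7, and each of these two carbons carries a hydroxyl group: on C7 its oxygen is O4, and on C8 its oxygen bears no label. The other position on C7 is held by the methyl carbon C3. The other position on C8 is held by a saturated carbon that bears an amino group, a methyl group and a hydrogen. The methyl carbon C3 moves from C7 to the neighbouring carbon C8. In the same step C8-C7 drops to a single bond and C7-O4 rises to a double bond. At the saddle point, three of the four labelled atoms form a ring, and the fourth lies outside it. In the product `[H]/[O+:4]=[C-:7]\[C:8]([CH3:3])(O)C(C)N`, C8 is a saturated carbon bearing C3, its hydroxyl group, the amino-bearing carbon and C7. C7 has two neighbours, C8 and O4, and carries a formal negative charge, while O4, with its hydrogen, carries a formal positive charge.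

On geometries from B3LYP-D3(BJ)/def2-SVP throughout: electronic energies in the gas phase, with barriers from the minimum at the reactant end of the path. From B3LYP-D3(BJ)/def2-SVP to ωB97M-V/def2-TZVP this step's barrier goes from 74.6 kcal/mol to 70.2 kcal/mol: by -4.4 kcal/mol. The class's own record, 73 steps computed alike: a median move of -2.7 kcal/mol, eight of ten from -4.4 kcal/mol to -0.3 kcal/mol: this step lies at the lower edge of that span. With the median of the class added, the barrier at B3LYP-D3(BJ)/def2-SVP met the one at ωB97M-V/def2-TZVP within 2.4 kcal/mol in eight of ten or more of the counted steps; the same sum and allowance serve for a next step computed alike. If nothing is added, this step's barrier at B3LYP-D3(BJ)/def2-SVP is 4.4 kcal/mol off the one at ωB97M-V/def2-TZVP; the sum with the median, 71.9 kcal/mol, is 1.7 kcal/mol off, within the allowance. The 73 steps counted include this step.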